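How high is the barrier for `C[C:5]#[N+:8][N-:3]c1ccccc1.NC(=O)[CH:7]=[CH2:4]>>C[C:5]1=[N:8][N:3](c2ccccc2)[C@H:7](C(N)=O)[CH2:4]1`, and what does its transition state look like?

At first sight the forecaster judged C5 to be the more nucleophilic end of the nitrile imine. Keep that thought in mind while we name what is on the page. As drawn, from left to right, this step is a 1,3-dipolar cycloaddition of a nitrile imine to an alkene. Partner A is `C[C:5]#[N+:8][N-:3]c1ccccc1`, which bears N3, C5 and N8, and partner B is `[CH2:4]=[CH:7]C(N)=O`, which bears C4 and C7.

Now look at what is drawn. In partner A the chain runs from C5 through N8 to N3. C5 carries a methyl group, N8 carries the formal positive charge, and N3 carries the formal negative charge and a phenyl group. In partner B the double bond joins C4, a methylene end, to C7, which carries the amide group. Two new bonds form, C5-C4 and N3-C7. C5-N8 is drawn triple in partner A and double in the product, and C4-C7 is drawn double in partner B and single in the product. The product as drawn holds a five-membered ring with two nitrogen atoms in it.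

Back to the forecaster, who had only this to go on. The forecaster reasoned that the phenyl group would spread the negative charge on N3 and leave that end softer and less reactive. It reasoned that the amide group would pull on the double bond and make C4 the site with the largest vacant-orbital coefficient. The filled orbital of the dipole meeting the empty orbital of the alkene should be the main interaction. The forecaster expected C5-C4 to be the shorter of the two forming bonds at the transition state, and expected N3-C7 to be still long there. On the height of the climb, the forecaster judged that bringing two molecules together would carry a large entropic penalty on top of the electronic barrier. The forecaster concluded that the transition state should be early. The forecaster pictured both new bonds as still long against the product, with the alkene only slightly pyramidalized and the ring still open.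

Now we can turn to the calculation, one question at a time. Start with the saddle point, which has a single imaginary frequency of 291i cm-1. In that motion, C5-C4 makes up 81% of the stretching of the two forming bonds in the imaginary mode, and N3-C7 makes up 19% of the stretching of the two forming bonds in the imaginary mode.

Next come the distances themselves. The optimised structure has C5-C4 measuring 2.29 Å at the transition state. The forecast of 2.20 Å for C5-C4 is 0.09 Å shorter than the calculated value and counts as a hit. The other forming bond has N3-C7 measuring 2.56 Å. The forecast of 2.50 Å for N3-C7 is 0.06 Å shorter than the calculated value and counts as a hit. For comparison, the finished ring has C5-C4 measuring 1.51 Å at the product end of the path and N3-C7 measuring 1.47 Å.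

Distances alone leave the bonding open, so we need bond orders as well. The charges are IAO charges and the bond orders are of Wiberg's kind, in the IAO basis, at B3LYP-D3(BJ)/def2-SVP. With that settled, the saddle point shows a bond order of 0.24 for C5-C4 at the transition state and a bond order of 0.14 for N3-C7. Beside them sit a bond order of 2.13 for C5-N8 and a bond order of 1.68 for C4-C7. C5-C4 has covered 24% of the way to its product bond order, and N3-C7 has covered 14% of the way to its product bond order. The two forming bonds have made 19% of their change in bond order on average, and the calculation adds a synchronicity of 0.74 at the transition state. On the position of the saddle point along the path: the blind forecast that the transition state would be early holds: the saddle point is early. Along the path the bonds change in one stage, and along the path N3-C7 lags behind C5-C4.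

What about the electrons passing between the two molecules? Partner A has given up 0.08 e of charge at the transition state, and partner B has taken up 0.08 e of charge at the transition state. Among the frontier orbitals, the gap from the HOMO of partner A to the LUMO of partner B at B3LYP-D3(BJ)/def2-SVP, 4.4 eV, is smaller than the gap from the HOMO of partner B to the LUMO of partner A at B3LYP-D3(BJ)/def2-SVP, 6.0 eV.

Now the energies, and here we must fix the terms. The level is ωB97X-D/def2-TZVP//B3LYP-D3(BJ)/def2-SVP in the gas phase, the energies are given in free energy (harmonic, 1 atm) and a barrier is counted from the separated molecules, unless something else is named.

Take the cost of the encounter next. The electronic distortion energy of partner B at B3LYP-D3(BJ)/def2-SVP in the gas phase, 2.2 kcal/mol, is smaller than that of partner A, 8.0 kcal/mol. Against that stands an electronic interaction energy of -14.1 kcal/mol between the two distorted partners at the transition state at B3LYP-D3(BJ)/def2-SVP in the gas phase. For the step as a whole, the calculation arrives at a reaction energy of -50.0 kcal/mol in free energy (harmonic, 1 atm) between the separate, relaxed molecules of the two sides at ωB97X-D/def2-TZVP//B3LYP-D3(BJ)/def2-SVP in the gas phase.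

That leaves the climb to the saddle point. One set of structures, the saddle point and the minima on both sides as optimised at B3LYP-D3(BJ)/def2-SVP, gives a barrier in free energy (harmonic, 1 atm) above the separated molecules in the gas phase of 9.9 kcal/mol at B3LYP-D3(BJ)/def2-SVP, 17.5 kcal/mol at B3LYP/6-31G(d), 15.6 kcal/mol at M06-2X/def2-TZVP, 11.8 kcal/mol at PBE0-D3(BJ)/def2-TZVP and 15.2 kcal/mol at ωB97X-D/def2-TZVP. The blind forecast of 22.0 kcal/mol for the barrier in free energy (harmonic, 1 atm) above the separated molecules at ωB97X-D/def2-TZVP//B3LYP-D3(BJ)/def2-SVP in the gas phase lies 6.8 kcal/mol over the calculated value.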